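Let us start with what stands on the board. On the left we draw `CC(C)/[CH:4]=[S+:5]/[O-:6]`, a chain of C4, S5 and O6 with an isopropyl group on C4, a positive charge drawn on S5 and a negative charge drawn on O6. Beside it we draw `C[C:1]#[C:9]c1ccco1`, where a triple bond joins C1 and C9. C1 carries a methyl group, and C9 carries a furan ring, attached through the ring carbon next to the furan oxygen.

The two ends of the triple bond differ, and we can lay the chain across them in two ways. On path 2, C4-C9 forms and O6-C1 forms, and we arrive at `C[C:1]1=[C:9](c2ccco2)[C@@H:4](C(C)C)[S:5][O:6]1`. On path 1, C4-C1 forms and O6-C9 forms, and we arrive at `C[C:1]1=[C:9](c2ccco2)[O:6][S:5][C@H:4]1C(C)C`. Either way we draw a five-membered ring of C4, S5, O6, C1 and C9, with a double bond between C1 and C9. On both paths C4-S5 drops to a single bond. The fork lies only in which end of the triple bond meets C4 and which meets O6.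

Before any energy, we hear out a forecaster who worked from the structures alone. The forecaster reasoned that the furan ring would push electron density onto C1 and leave C9 best able to carry positive charge. The forecaster thought that C4 would be the electron-poor end of the chain and O6 the electron-rich end. The forecaster argued that path 1 would pair C4 with the electron-rich C1 and O6 with C9. On path 2 every one of these pairings would be reversed. The forecaster reasoned that the isopropyl group would meet the methyl end on path 1 and the flat furan ring on path 2. The forecaster expected that path 1 would have the lower barrier, and that the margin would be clear.

What follows is electronic energy at ωB97M-V/def2-TZVP on geometries from B3LYP-D3(BJ)/def2-SVP in the gas phase wherever nothing else is named, with each barrier counted from the separated molecules. As to the ordering of the two paths, the blind forecast that path 1 would have the lower barrier does not hold: the barrier in electronic energy above the separated molecules at ωB97M-V/def2-TZVP//B3LYP-D3(BJ)/def2-SVP in the gas phase on path 1, 24.1 kcal/mol, is higher than that on path 2, 20.4 kcal/mol. The blind forecast of 3.0 kcal/mol for the gap by which path 1 would lie below the other, both barriers taken in electronic energy above the separated molecules at ωB97M-V/def2-TZVP//B3LYP-D3(BJ)/def2-SVP in the gas phase, came out 6.7 kcal/mol too large.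

Side by side, the barrier in electronic energy above the separated molecules at ωB97M-V/def2-TZVP//B3LYP-D3(BJ)/def2-SVP in the gas phase of path 1 lies 3.7 kcal/mol above that of path 2. Path 2 is favoured over path 1, of the paths computed.

Now we walk each path to its saddle point, where the reacting atoms form a ring of five atoms. By bond order is meant the Wiberg bond order in the IAO basis, at B3LYP-D3(BJ)/def2-SVP. Path 2 has lengths of 2.30 Å for C4-C9 and 2.06 Å for O6-C1 at the transition state of path 2. The optimised structure on path 1 has lengths of 2.13 Å for C4-C1 and 2.40 Å for O6-C9 at the transition state of path 1.

How far have the forming bonds come at each saddle point? The mean share of their change in bond order that the two forming bonds have made at the transition state of path 2, 30%, and that at the transition state of path 1, 29%, are about the same. The transition state is early in both paths.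

Do the two forming bonds keep pace with each other? At the transition state of path 2, C4-C9 and O6-C1 are about equally far along. On the other path, C4-C1 is further along than O6-C9 at the transition state of path 1. The synchronicity at the transition state of path 2, 1.00, is larger than that at the transition state of path 1, 0.63.

What about the two ring products we drew at the start? The reaction energy in electronic energy between the separate, relaxed molecules of the two sides at ωB97M-V/def2-TZVP//B3LYP-D3(BJ)/def2-SVP in the gas phase on path 1, -51.7 kcal/mol, is higher than that on path 2, -55.0 kcal/mol.

We close with the two saddle points again, for which the barrier in electronic energy above the separated molecules at B3LYP-D3(BJ)/def2-SVP in the gas phase on path 2, 10.0 kcal/mol, is lower than that on path 1, 13.1 kcal/mol.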